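Start with what the drawing shows for certain: `c1csc([C:7]#[N+:5][O-:3])c1.O=C/[CH:1]=[CH:8]/C(F)(F)F>>O=C[C@@H:1]1[C:7](c2cccs2)=[N:5][O:3][C@H:8]1C(F)(F)F`. On one side stands the chain C7, N5, O3, with a thiophene ring on C7. On the other stands the double bond C1-C8, with a formyl group on C1 and a trifluoromethyl group on C8. Partner A is `[O-:3][N+:5]#[C:7]c1cccs1`, which bears O3, N5 and C7, and partner B is `O=C/[CH:1]=[CH:8]/C(F)(F)F`, which bears C1 and C8. As drawn, from left to right, this step is a 1,3-dipolar cycloaddition of a nitrile oxide to an alkene.

The product settles what has to change. C7-C1 and O3-C8 form, and a ring of five atoms closes. C1-C8 drops to a single bond, while C7-N5 is drawn triple in partner A and double in the product. The drawing leaves the rest open. How long are the new bonds at the transition state? The optimised structure has lengths of 2.22 Å for C7-C1 and 2.13 Å for O3-C8 at the transition state. In the product, the same bonds stand as C7-C1 at 1.53 Å at the product end of the path and O3-C8 at 1.43 Å.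

A length alone is a weak measure of progress. Charges are IAO charges and bond orders are Wiberg bond orders in the IAO basis, at B3LYP-D3(BJ)/def2-SVP. With that defined, how far has each new bond come? The calculation finds C7-C1 with a bond order of 0.29 at the transition state and O3-C8 with a bond order of 0.29. At the transition state, O3-C8 and C7-C1 are about equally far along. The two forming bonds have made 30% of their change in bond order on average at the transition state, and the transition state is early. Is there any intermediate to look for? The path has a single stage.

Which pair of frontier orbitals lies closer in energy? The gap from the HOMO of partner A to the LUMO of partner B at B3LYP-D3(BJ)/def2-SVP, 3.6 eV, is smaller than the gap from the HOMO of partner B to the LUMO of partner A at B3LYP-D3(BJ)/def2-SVP, 6.0 eV.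

What does it cost to bend each partner into shape? Energies are given in free energy (low modes after Grimme, 1 atm) at ωB97M-V/def2-TZVP//B3LYP-D3(BJ)/def2-SVP in the gas phase and a barrier is counted from the complex of the two partners, unless something else is named. The electronic distortion energy of partner A at B3LYP-D3(BJ)/def2-SVP in the gas phase, 19.7 kcal/mol, is larger than that of partner B, 6.6 kcal/mol. Against that cost stands an electronic interaction energy of -22.4 kcal/mol between the two distorted partners at the transition state at B3LYP-D3(BJ)/def2-SVP in the gas phase.

How high is the climb, then? The step requires a barrier that comes to 15.7 kcal/mol in free energy (low modes after Grimme, 1 atm) above the complex of the two partners at ωB97M-V/def2-TZVP//B3LYP-D3(BJ)/def2-SVP in the gas phase. And where does it end? The path closes with a reaction energy of -38.1 kcal/mol in free energy (low modes after Grimme, 1 atm) between the minima at the two ends of the path at ωB97M-V/def2-TZVP//B3LYP-D3(BJ)/def2-SVP in the gas phase.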